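`C/[CH:3]=[N+:5](/C)[O-:8].C[C:6]#[C:7]CC#N`

A methyl group and a hydrogen sit on C3 of the nitrone `C/[CH:3]=[N+:5](/C)[O-:8]`; C3 is doubly bonded to N5, which carries a second methyl group and the formal positive charge, and O8, singly bonded to N5, carries the formal negative charge. The other molecule is the alkyne `C[C:6]#[C:7]CC#N`, whose triple bond joins C6 and C7. C6 bears a methyl group; C7 bears a methylene group, and that methylene carbon bears the cyano group. The two molecules meet through the two ends of the nitrone, C3 and O8, and through the two alkyne carbons. In this step, C3-C7 forms and O8-C6 forms, C3-N5 drops to a single bond, and the triple bond C7-C6 drops to a double bond. The product `C[C@@H:3]1[N:5](C)[O:8][C:6](C)=[C:7]1CC#N` holds a new ring of five atoms, closed through the two new bonds, in which N5 and O8 carry no formal charge and C3 is now a saturated carbon.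

Of this reaction's class 57 reactions are computed by us and summarised on a card (the numbers of one class's reactions, counted together); each is, as drawn, a 1,3-dipolar cycloaddition of a nitrone to an alkyne; without exception they pair a nitrone with a disubstituted alkyne. Electronic energies throughout, at ωB97M-V/def2-TZVP//B3LYP-D3(BJ)/def2-SVP in the gas phase; barriers are measured from the separated molecules. On the card the middle eight tenths of the barriers run from 6.5 kcal/mol to 14.5 kcal/mol, around a median of 12.0 kcal/mol. The card checks itself: one member is left out and estimated by the median of the rest, and so each in turn; the mean miss is 2.3 kcal/mol, and for 61% of the members the estimate comes within two kcal/mol. The card's estimate for this reaction, made without it, comes to 11.9 kcal/mol. Calculated, this reaction's barrier is 13.2 kcal/mol. Against the card's middle eight tenths this barrier lies inside the span. At 1.3 kcal/mol too low, the estimate's miss is smaller than the card's mean error of 2.3 kcal/mol. At the saddle point, in eight of ten of the card's reactions C3-C7 measures between 2.07 Å and 2.28 Å; the card's estimate is 2.20 Å, the calculated length 2.20 Å; in eight of ten of the card's reactions O8-C6 measures between 2.02 Å and 2.32 Å; the card's estimate is 2.12 Å, the calculated length 2.12 Å.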